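In `CC12CC(C1)[O:6][CH2:7]2>>CC12CC(C1)[O+:6]=[C-:7]2.[H][H]` the reacting atoms are C7, a methylene carbon that bears H7a and H7b, and O6, the ring oxygen bonded to it. In this step a hydrogen-hydrogen bond forms, two carbon-hydrogen bonds break and a carbon-oxygen single bond becomes a double bond; the steps of its class, steps that start from one molecule, taken from two public data sets and computed anew, all share this pattern of bonds between the same elements. Of a structure only the changing bonds, and which of them have an atom in common, decide on membership; 8 non-hydrogen atoms is the largest member's size.

The starting molecule `CC12[CH2:7][O:6]C(C1)C2` is a bicyclic ether with six ring atoms. It holds a four-membered ring of carbon atoms, and O6 and C7 bridge two opposite carbons of that ring. C7 is bonded to O6 and to a quaternary ring carbon, which carries the methyl group. O6 is bonded on its other side to a ring carbon that bears one hydrogen. One molecule enters the step and two leave it. H7a-H7b forms, C7-H7a and C7-H7b break, and O6-C7 rises to a double bond. In `CC12[C-:7]=[O+:6]C(C1)C2` C7 now bears no hydrogen and a formal negative charge, and O6 bears a formal positive charge; the other product is `[H][H]`, made of H7a and H7b. At the saddle point three of the four named atoms form a ring, C7, H7a and H7b, with O6 outside it.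

In this class one molecule passes through the saddle point; level, geometries and harmonic frequencies: B3LYP-D3(BJ)/def2-SVP, gas phase; both barriers count from the minimum at the reactant end of the path. The zero-point energy is the vibrational energy left at absolute zero; the saddle point's share less the starting point's is added to the electronic barrier. For this step the calculation gives 88.1 kcal/mol in electronic energy and 81.3 kcal/mol with zero-point energy: its correction is -6.8 kcal/mol. In the 64 steps counted for this class the median correction is -6.6 kcal/mol, four in five from -7.0 kcal/mol to -6.3 kcal/mol; this step's correction lies inside that range. With only the electronic barrier of a further step in hand: take off 6.6 kcal/mol, keep 0.4 kcal/mol as margin; at least four of five counted steps lay inside. Checked on this step itself: 81.5 kcal/mol from the rule, 81.3 kcal/mol from the calculation, a distance of 0.2 kcal/mol, inside the margin.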